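Before any number, what has to be known about the groups on the reacting atoms? The step is drawn as `c1ccc([N+:3](=[CH2:5])[O-:9])cc1.C[C:8]#[C:1]CC#N>>C[C:8]1=[C:1](CC#N)[CH2:5][N:3](c2ccccc2)[O:9]1`. In `[CH2:5]=[N+:3]([O-:9])c1ccccc1`, N3 carries a phenyl ring and a formal positive charge, O9 carries the formal negative charge, and C5 is a methylene end with two hydrogens and no other substituent. In `C[C:8]#[C:1]CC#N`, the carbon-carbon triple bond joins C8, which bears a methyl group, to C1, which bears a cyanomethyl group whose cyano group sits one carbon away from the reacting atom. Which bonds must change? C5-C1 forms, O9-C8 forms, and C5-N3 drops to a single bond. The triple bond between C8 and C1 is drawn as a double bond in the product, whose ring has five members. The step drawn here, read from left to right, is a 1,3-dipolar cycloaddition of a nitrone to an alkyne. At the saddle point the reacting atoms form a ring of five atoms.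

Where do the structures come from? The saddle point and the minima on both sides were optimised at B3LYP-D3(BJ)/def2-SVP, and each other level here is a single point on those structures. A sceptic has two questions to put. How high is the barrier at the level of the optimisation? And what becomes of that number when the basis set alone is changed, and then the functional alone?

The setting, unless another is named: electronic energy, B3LYP-D3(BJ)/def2-SVP, the gas phase, with a barrier measured from the separated molecules. For the barrier, the calculation arrives at a barrier that comes to 3.8 kcal/mol above the separated molecules, in electronic energy at B3LYP-D3(BJ)/def2-SVP in the gas phase. What separates the two ends of the step? Here the answer is a reaction energy of -56.2 kcal/mol between the separate, relaxed molecules of the two sides, in electronic energy at B3LYP-D3(BJ)/def2-SVP in the gas phase.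

Now keep the functional and change the basis set. This single point yields a barrier that comes to 8.8 kcal/mol above the separated molecules, in electronic energy at B3LYP-D3(BJ)/def2-TZVP//B3LYP-D3(BJ)/def2-SVP in the gas phase. The two ends of the step stand apart by a reaction energy of -48.2 kcal/mol between the separate, relaxed molecules of the two sides, in electronic energy at B3LYP-D3(BJ)/def2-TZVP//B3LYP-D3(BJ)/def2-SVP in the gas phase. How large is the shift in the barrier? Going from B3LYP-D3(BJ)/def2-SVP to B3LYP-D3(BJ)/def2-TZVP//B3LYP-D3(BJ)/def2-SVP, in electronic energy in the gas phase, raises the barrier, counted from the separated molecules, by 5.0 kcal/mol.

Next, return to the basis set of the optimisation and change the functional. For the barrier there is now a barrier that comes to 7.1 kcal/mol above the separated molecules, in electronic energy at ωB97X-D/def2-SVP//B3LYP-D3(BJ)/def2-SVP in the gas phase. The two ends are separated by a reaction energy of -61.5 kcal/mol between the separate, relaxed molecules of the two sides, in electronic energy at ωB97X-D/def2-SVP//B3LYP-D3(BJ)/def2-SVP in the gas phase. And the shift in the barrier at this second single point? Going from B3LYP-D3(BJ)/def2-SVP to ωB97X-D/def2-SVP//B3LYP-D3(BJ)/def2-SVP, in electronic energy in the gas phase, raises the barrier, counted from the separated molecules, by 3.3 kcal/mol.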